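`C[C:3]1=[C:9](c2ccccc2)[C@H:8]2[O:6][C:2](=O)[C@:7]1(Cl)[CH:11]=[CH:1]2>>O=[C:2]=[O:6].C[c:3]1[c:7](Cl)[cH:11][cH:1][cH:8][c:9]1-c1ccccc1`

`C[C:3]1=[C:9](C(F)(F)F)[C@H:8]2[O:6][C:2](=O)[C@:7]1(Cl)[CH:11]=[CH:1]2>>O=[C:2]=[O:6].C[c:3]1[c:7](Cl)[cH:11][cH:1][cH:8][c:9]1C(F)(F)F`

The two reactions shown share their class: either one, taken from left to right as drawn, is a retro-Diels-Alder loss of carbon dioxide from the bicyclic adduct of a 2-pyrone and an alkyne.

The one change between the two structures is the group on C9: a phenyl group in the phenyl member, a trifluoromethyl group in the trifluoromethyl member. Each left-hand side is a single bicyclic molecule: a carbocycle spanned by a lactone bridge, made of C2 and O6, that runs between the bridgeheads C7 and C8. Each right-hand side is two molecules: carbon dioxide, built from C2, O6 and the carbonyl oxygen, and a benzene ring that bears the chlorine on C7, the methyl group on C3 and the varied group on C9. In both members two bonds break, C7-C2 and C8-O6, and the bridge leaves as one piece. The right-hand side has no link between atoms that were unlinked on the left. O6-C2 rises to a double bond. The drawn double bonds C3-C9 and C11-C1 and the drawn single bonds C7-C11, C7-C3, C1-C8 and C8-C9 become bonds of the benzene ring. The varied group sits on C9 on both sides. C9 is next to C8, which gives up its bond to O6, and C9 is also an end of C3-C9 and C8-C9. C3 lies between C9 and C7, the other atom that loses a bond to the bridge.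

A difference of 1.0 kcal/mol or less is too close to call; above that, the lower reaction energy is the more negative or less positive one; the structures of reactants and products were optimised once, in the gas phase, and both media use them; what is compared throughout is the electronic reaction energy at B3LYP-D3(BJ)/def2-SVP; right-hand side less left-hand side, taken between the separate, relaxed molecules of the two sides: that is either member's reaction energy.

In the gas phase, -47.4 kcal/mol is computed as the reaction energy of the phenyl member, -50.1 kcal/mol as that of the trifluoromethyl member: a difference of 2.7 kcal/mol, and the trifluoromethyl member lies lower.

The reaction energies in a conductor-like polarizable continuum model of toluene are -45.7 kcal/mol (the phenyl member) and -48.5 kcal/mol (the trifluoromethyl member), so that the trifluoromethyl member lies 2.8 kcal/mol lower.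

Run the trifluoromethyl member's reaction forwards and the phenyl member's backwards, on paper: the energy of that exchange is the trifluoromethyl member's reaction energy less the phenyl member's.

On going from the gas phase to the conductor-like model of toluene the reaction energy of the phenyl member shifts by +1.7 kcal/mol, the one of the trifluoromethyl member by +1.6 kcal/mol; the difference between the two changes by 0.1 kcal/mol, from -2.7 kcal/mol to -2.8 kcal/mol.

From 245 reactions of this class 326 pairs were formed and counted: by size, reaction energies shift by 1.6 kcal/mol in the median and differences change by 0.1 kcal/mol; eight in ten differences change by no more than 0.3 kcal/mol; for the 247 pairs that can be ranked in the gas phase, the ranking in the conductor-like model of toluene is the same in 239, reversed in none and too close to call in 8; this pair is part of that count.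

In the case of one more pair from this class, no correction is applied: the difference in the gas phase is taken over in the conductor-like model of toluene, and eight times out of ten that misses by 0.3 kcal/mol or less; of the 247 ranked pairs the ranking survives in 239; one reaction energy alone shifts by 1.6 kcal/mol in the median, at least double the 0.1 kcal/mol of a difference; the accuracy of the continuum model is not what these counts test.

This pair: a change of 0.1 kcal/mol in the difference, within the 0.3 kcal/mol that covers eight pairs in ten; the trifluoromethyl member stays the lower member, in the gas phase and in the conductor-like model of toluene.

How often such an estimate holds was counted on some computed cases of the class; for further cases it may hold less often.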